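Let us begin with what the forecaster has in front of it: the two structures, the bonds that change, the level and the medium. It has no number from the calculation, neither an energy nor a length. Here is the step as we draw it on the board: `C(=O)[C@@]12C[C@@H]3C=C([C@@]2(C(=O)O)[C@]3(/[C:6](=[CH:3]/C2CCCCC2)[O:4][CH2:1][CH:2]=[CH2:8])C[C@@H]2[C@@H](CC[C@H]21)C)C(C)C>>[CH2:1]=[CH:2][CH2:8][C@@H:3](C1CCCCC1)[C:6]([C@@]12C[C@H]3[C@H]([C@]4(C=O)[C@@]2(C(=O)O)C(C(C)C)=C[C@H]1C4)CC[C@H]3C)=[O:4]`. The drawing shows a Claisen shift of an allyl enol ether.

Let us read the drawing slowly. In the reactant O4 sits on C6 and carries the allyl group, with C1 as the carbon bonded to O4 and C8 as the terminal alkene carbon. C6 is double-bonded to C3, which bears a cyclohexyl ring and one hydrogen. C6 is also bonded to a quaternary carbon of the polycyclic core. Between the two drawings, C8-C3 forms and C1-O4 breaks. O4-C6 rises to a double bond and C6-C3 becomes single, which gives the ketone of the product. C2-C1 turns into a double bond and C8-C2 becomes a single bond, which leaves a terminal alkene.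

What would somebody expect from this alone? The forecaster reasoned that the substituent on C6 should stabilise the transition state through developing carbonyl character at C6. The forecaster expected the cyclohexyl group on C3 to work against this, since the new bond must form at that carbon. It concluded that the barrier should lie below that of the unsubstituted parent. The forecaster pictured a transition state early in bond making and advanced in bond breaking. It reasoned that the group on C3 and the donor effect at C6 should push the structure toward a more dissociative form. It expected C1-O4 to be strongly stretched and C8-C3 to remain long.

Now we turn to the calculation. The source of the geometries and energies is OrbMol v2, a neural network potential. Counting starts at the starting minimum, in gas-phase electronic energy.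

The calculation shows a 26.7 kcal/mol barrier for this rearrangement, and the blind guess of 26.0 kcal/mol for the barrier lay 0.7 kcal/mol too low. Next comes a reaction energy that comes to -25.9 kcal/mol between the minima at either end. The barrier belongs to one starting conformer.

We move on to the bonds themselves. GFN2-xTB provided the bond orders, of Wiberg's kind. Around C6 we read an O4-C6 bond order of 1.38 in the transition structure beside a C6-C3 bond order of 1.44. Around C2 the board gets a C2-C1 bond order of 1.37 beside a C8-C2 bond order of 1.55. The two bonds drawn as forming and breaking carry a C8-C3 bond order of 0.31 and a C1-O4 bond order of 0.44.

That leaves the distances. For the breaking bond we have C1-O4 measuring 1.43 Å at the start of the path. Beside it stands C1-O4 at 1.91 Å at the saddle, and the forecast of 2.02 Å for C1-O4 turned out 0.11 Å too long. The forming bond shows C8-C3 at 1.55 Å at the path's product end. The second picture gives a C8-C3 length of 2.30 Å in the transition state, and the forecast of 2.35 Å for C8-C3 proved 0.05 Å too long. The potential mimics ωB97M-V with def2-TZVPD. To match DFT on like steps, the energy of the saddle point was lowered by three tenths of a kcal/mol.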